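Here is what I am handed: `CC(=O)/[CH:5]=[CH:8]/[CH:9]=[CH2:7].Fc1cc(F)cc([CH:4]=[O:6])c1>>CC(=O)[C@@H:5]1[CH:8]=[CH:9][CH2:7][C@H:4](c2cc(F)cc(F)c2)[O:6]1`.

On seeing these structures the forecaster thought that the two ends of the diene would be electronically very different. It reasoned that the acetyl group on C5 would withdraw electron density from C5.

I pin down the drawing now. The step drawn here, read from left to right, is a hetero-Diels-Alder reaction of a diene with a heterodienophile. Partner A is `[CH2:7]=[CH:9]/[CH:8]=[CH:5]/C(C)=O`, which bears C5, C7, C8 and C9, and partner B is `[O:6]=[CH:4]c1cc(F)cc(F)c1`, which bears C4 and O6. Two bonds form: C7-C4 and C5-O6. The product holds a six-membered ring with O6 in it. C9-C8 rises to a double bond. C8-C5 and C7-C9 drop to single bonds. C4-O6 drops to a single bond. C4 keeps the aryl ring with its two fluorines, and C5 keeps the acetyl group.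

Now the rest of the forecast. The forecaster mistook C7 for the nucleophilic end of partner A, though conjugation with the acetyl group makes C7 the electrophilic end. It expected C4 to be the electrophilic end of partner B. The forecaster reasoned that the two fluorines would make C4 still more electrophilic. It thought that both bonds would form in one concerted event. The forecaster expected C7-C4 to run ahead. From its mistaken picture of the diene's polarity, it argued that O6 would have to reach a carbon that would itself be electron-poor. It concluded that C5-O6 should lag. The forecaster judged that the two partners would make no good donor-acceptor match. It reasoned that counting a free energy from separated molecules would add an entropic penalty for bringing two molecules into one ordered cycle. The forecaster guessed a figure for the barrier on those two grounds. It guessed a length for each forming bond, with the carbon-oxygen bond the longer of the two. It concluded that the average of the two bonds would sit around the middle, so the transition state should be central.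

Now I go to the calculation. I start with the path. The path has a single stage. At the transition state the reacting atoms form a ring of six atoms, and the arrangement is endo, with the acetyl carbonyl group s-cis to the reacting double bond beside it. The carbonyl group on C5 has its oxygen on the same side of its bond to C5 as the double bond C8-C5.

I take the carbon-carbon bond. The optimised structure has C7-C4 at 2.00 Å at the transition state. The forecast of 2.05 Å for C7-C4 turned out 0.05 Å too long, which counts as a hit. For scale, I note C7-C4 at 1.53 Å at the product end of the path.

I turn to the carbon-oxygen bond. The calculation finds C5-O6 at 2.02 Å at the transition state. The forecast of 2.50 Å for C5-O6 turned out 0.48 Å too long. For scale again, I note C5-O6 at 1.42 Å at the product end of the path.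

I want bond orders too. Bond orders are Wiberg bond orders in the IAO basis and charges are IAO charges, at B3LYP-D3(BJ)/def2-SVP. At the saddle point the forming bonds carry C7-C4 with a bond order of 0.50 at the transition state and C5-O6 with a bond order of 0.37. The frame of partner A shows C9-C8 with a bond order of 1.47, C7-C9 with a bond order of 1.35 and C8-C5 with a bond order of 1.40. In partner B I find C4-O6 with a bond order of 1.37.

How far has each forming bond come? C7-C4 has covered 51% of the way to its product bond order. C5-O6 has covered 39% of the way to its product bond order. On average the two forming bonds stand at 45% of their change in bond order. The blind forecast that the transition state would be central holds: the transition state is central.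

That settles the geometry, so I go to the energy. Here the level is ωB97M-V/def2-TZVP//B3LYP-D3(BJ)/def2-SVP in the gas phase, energies are told in free energy (harmonic, 1 atm) and a barrier is measured from the separated molecules, save where something else is named. I split the electronic climb into what each partner pays and what the pair gets back. The 29.6 kcal/mol of electronic energy to distort partner A, the 15.3 kcal/mol of electronic energy to distort partner B and the electronic interaction energy of -25.5 kcal/mol between them add up to the barrier of 19.4 kcal/mol in electronic energy above the separated molecules at B3LYP-D3(BJ)/def2-SVP in the gas phase.

The surrounding medium gets a quick check. Going from the gas phase to the SMD (solvation model based on density) continuum model of toluene at B3LYP-D3(BJ)/def2-SVP, in electronic energy, raises the barrier, counted from the separated molecules, by 1.5 kcal/mol. Going from the gas phase to the SMD (solvation model based on density) continuum model of acetonitrile at B3LYP-D3(BJ)/def2-SVP, in electronic energy, raises the barrier, counted from the separated molecules, by 1.6 kcal/mol.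

Last comes the free-energy barrier itself. With the saddle point and the minima on both sides kept as optimised at B3LYP-D3(BJ)/def2-SVP, the barrier in free energy (harmonic, 1 atm) above the separated molecules in the gas phase comes to 34.9 kcal/mol at B3LYP-D3(BJ)/def2-SVP, 39.7 kcal/mol at M06-2X/def2-TZVP, 39.7 kcal/mol at ωB97X-D/6-311+G(d,p), 41.6 kcal/mol at ωB97X-D/def2-TZVP and 39.5 kcal/mol at ωB97M-V/def2-TZVP. The blind forecast of 34.0 kcal/mol for the barrier in free energy (harmonic, 1 atm) above the separated molecules at ωB97M-V/def2-TZVP//B3LYP-D3(BJ)/def2-SVP in the gas phase turned out 5.5 kcal/mol too low.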